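`[H]/N=C/[N+:2](N)([O-:6])[CH3:9]`

Two bonds carry this reaction: C9-O6 forms and C9-N2 breaks. The methyl carbon C9 leaves the nitrogen N2 and ends on the oxygen O6, which is itself bonded to N2.

The reactant is `[H]/N=C/[N+:2](N)([O-:6])[CH3:9]`. N2 bears a formal positive charge and four substituents: the methyl group C9, an amino group, the carbon of the imine unit, and O6, which bears the formal negative charge. The product is `[H]/N=C/[N:2](N)[O:6][CH3:9]`. There N2 has three substituents and no formal charge, O6 is neutral, and C9 hangs on O6 as a methoxy group. The link between N2 and O6 is drawn as a single bond on both sides, and the imine and amino groups are drawn unchanged.

Several things are open. Does the methyl group move in a single passage, or does the path halt somewhere? Where on the way does the top of the energy profile lie? How high is it? And where does each of the two bonds pass the midpoint of its change?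

Two conventions are needed to follow the path. For the energies, energies are given in electronic energy at B3LYP-D3(BJ)/def2-SVP in the gas phase, unless something else is named, and a barrier is counted from the minimum at the reactant end of the path. For the bonds, by bond order is meant the Wiberg bond order in the IAO basis.

The shape of the path comes as the opening matter, and the path runs in one stage.

Now to the methyl carbon on the reactant side of the top, with its distances to N2 and to O6 as the things to look at. According to the calculation, at 23% of the stretch of the path in which the bonds change the electronic energy at B3LYP-D3(BJ)/def2-SVP in the gas phase is 55.9 kcal/mol above the minimum at the reactant end of the path, with C9-O6 at 1.97 Å (bond order 0.19), C9-N2 at 1.76 Å (0.66).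

Where is the top? Along the computed path, the transition state comes at 37% of the stretch of the path in which the bonds change. As a verdict on its position, judged by how far the bond changes have come, the transition state is central.

How do the two bonds run through their changes? For the bond to oxygen, C9-O6 reaches half of its change at 48% of the stretch of the path in which the bonds change. For the bond to nitrogen, C9-N2 reaches half of its change at 38% of that stretch.

Beyond the top, the same two distances and their bond orders are again what to watch, now on the product side. There, at 71% of the stretch of the path in which the bonds change the electronic energy at B3LYP-D3(BJ)/def2-SVP in the gas phase is 45.1 kcal/mol above the minimum at the reactant end of the path, with C9-O6 at 1.77 Å (bond order 0.76), C9-N2 at 1.93 Å (0.14).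

What remains is the height of the climb that the methyl shift demands. The path's own top corresponds to a barrier in electronic energy above the minimum at the reactant end of the path at B3LYP-D3(BJ)/def2-SVP in the gas phase that comes to 58.8 kcal/mol. A single-point energy on the same geometries yields a barrier in electronic energy above the minimum at the reactant end of the path at ωB97M-V/def2-TZVP//B3LYP-D3(BJ)/def2-SVP in the gas phase that comes to 60.5 kcal/mol.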